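`C[B@H-:5](c1cccc(C#N)c1)[N+:8](C)=[CH2:1]`

Start with the boron. B5 carries a methyl group, a benzene ring with a cyano group meta to the boron, and one hydrogen, H5, and it is drawn with a formal negative charge. Its fourth bond goes to N8, which is drawn with a formal positive charge. N8 bears a methyl group of its own and a double bond to C1, a methylene end. Drawn out, the step runs `C[B@H-:5](c1cccc(C#N)c1)[N+:8](C)=[CH2:1]>>C[B:5](c1cccc(C#N)c1)[N:8](C)[CH3:1]`.

On the right-hand side the former H5 stands on C1, and C1 has turned into a methyl group. N8 now carries two methyl groups and B5, and the boron keeps its methyl group, its ring and N8. Neither formal charge remains on that side. In the drawing, H5-C1 forms, B5-H5 breaks and C1-N8 drops to a single bond. The two atoms that exchange the hydrogen, B5 and C1, both hang on N8. The ring and the cyano group stay as drawn on both sides.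

The step drawn here, read from left to right, is a hydride shift from boron to carbon in the Lewis adduct of a borane and an imine. The step starts from the Lewis adduct of the borane and the imine, and the B-N bond stays; the saddle point and the path are computed here for that adduct alone, in the gas phase.

Anyone reading a barrier in a paper has two questions. How high is the barrier for moving that hydrogen across? And how far does the number differ when the energy is taken at another level? The saddle point and the minima on both sides were optimised at B3LYP-D3(BJ)/def2-SVP, and each other level here is a single-point energy on those geometries. For the numbers, here the level is B3LYP-D3(BJ)/def2-SVP in the gas phase, energies are told in electronic energy and a barrier is measured from the reactant at its lowest located minimum, save where something else is named.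

Moving H5 from B5 to C1 means crossing a barrier that comes to 29.9 kcal/mol above the reactant at its lowest located minimum, in electronic energy at B3LYP-D3(BJ)/def2-SVP in the gas phase. With the dispersion term left out, the calculation has a barrier that comes to 29.5 kcal/mol above the reactant at its lowest located minimum, in electronic energy at B3LYP/def2-SVP//B3LYP-D3(BJ)/def2-SVP in the gas phase. A second basis set brings a barrier that comes to 30.2 kcal/mol above the reactant at its lowest located minimum, in electronic energy at B3LYP-D3(BJ)/6-31G(d)//B3LYP-D3(BJ)/def2-SVP in the gas phase. A third basis set brings a barrier that comes to 30.5 kcal/mol above the reactant at its lowest located minimum, in electronic energy at B3LYP-D3(BJ)/def2-TZVP//B3LYP-D3(BJ)/def2-SVP in the gas phase. Last, a change of functional on that third basis set gives a barrier that comes to 30.3 kcal/mol above the reactant at its lowest located minimum, in electronic energy at M06-2X/def2-TZVP//B3LYP-D3(BJ)/def2-SVP in the gas phase.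

Now the other end of the step. What does the reaction energy come to at each of these levels? The step starts with a reaction energy that comes to -31.0 kcal/mol between the reactant and the product, each at its lowest located minimum, in electronic energy at B3LYP-D3(BJ)/def2-SVP in the gas phase. With the dispersion term left out, there is a reaction energy that comes to -32.0 kcal/mol between the reactant and the product, each at its lowest located minimum, in electronic energy at B3LYP/def2-SVP//B3LYP-D3(BJ)/def2-SVP in the gas phase. The two other basis sets bring a reaction energy that comes to -30.3 kcal/mol between the reactant and the product, each at its lowest located minimum, in electronic energy at B3LYP-D3(BJ)/6-31G(d)//B3LYP-D3(BJ)/def2-SVP in the gas phase and a reaction energy that comes to -29.8 kcal/mol between the reactant and the product, each at its lowest located minimum, in electronic energy at B3LYP-D3(BJ)/def2-TZVP//B3LYP-D3(BJ)/def2-SVP in the gas phase. The change of functional gives a reaction energy that comes to -30.6 kcal/mol between the reactant and the product, each at its lowest located minimum, in electronic energy at M06-2X/def2-TZVP//B3LYP-D3(BJ)/def2-SVP in the gas phase.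

Back to the barrier, and to the question a reader of a paper cares about. How far does each value stand from the one at the level of the geometry? Take the dispersion term to begin with. At B3LYP-D3(BJ)/def2-SVP, in electronic energy, the D3(BJ) dispersion term moves the barrier, counted from the reactant at its lowest located minimum, by 0.4 kcal/mol: the two values count as about the same. Next come the basis sets. In electronic energy in the gas phase, the change from B3LYP-D3(BJ)/def2-SVP to B3LYP-D3(BJ)/6-31G(d)//B3LYP-D3(BJ)/def2-SVP moves the barrier, counted from the reactant at its lowest located minimum, by 0.3 kcal/mol: the two values count as about the same. In electronic energy in the gas phase, the change from B3LYP-D3(BJ)/def2-SVP to B3LYP-D3(BJ)/def2-TZVP//B3LYP-D3(BJ)/def2-SVP moves the barrier, counted from the reactant at its lowest located minimum, by 0.6 kcal/mol: the two values count as about the same. For the change of functional, in electronic energy in the gas phase, the change from B3LYP-D3(BJ)/def2-SVP to M06-2X/def2-TZVP//B3LYP-D3(BJ)/def2-SVP moves the barrier, counted from the reactant at its lowest located minimum, by 0.4 kcal/mol: the two values count as about the same.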